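The forecaster could see the drawn structures, the bonds that change, the method and the medium. It could see no energy, no distance and no bond order from the calculation. The starting material is `C[C@H:1]1[CH2:9][NH:7][C@@H:5]1N`, a saturated ring of four atoms made up of C1, C9, N7 and C5. C1 carries a methyl group and C5 carries an amino group. The products are `C/[CH:1]=[CH:5]/N` and `[CH2:9]=[NH:7]`. To get there, C1-C9 breaks and C5-N7 breaks, while C5-C1 rises to a double bond and C9-N7 rises to a double bond.

The forecaster reasoned that a ring splitting of this kind would be disfavoured if the two bonds stretched evenly. It expected the lone pair of the amino group to support positive charge on C5 as C5-N7 stretched, and it expected N7 to take up the electron pair. The forecaster pictured C5-N7 as already long at the saddle point, with C1-C9 expected to be only partly stretched. On the energy, the forecaster argued that giving up two single bonds ahead of the new double bonds should be costly, but that the opening of the small ring and the help of the amino group should bring the cost down. With one bond expected to be far gone and the other moderately stretched, the forecaster judged the saddle point to be central.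

Now the geometry. The ring starts with a C1-C9 distance of 1.55 Å at the reactant end of the path and a C5-N7 distance of 1.48 Å. The reacting atoms form a ring of four atoms at the saddle point, which has a single imaginary frequency of 1299i cm-1. The optimised saddle point has a C1-C9 distance of 1.88 Å at the transition state. The forecast of 1.95 Å for C1-C9 is 0.07 Å longer than the calculated value and counts as a hit. Across the ring, the same structure shows a C5-N7 distance of 2.31 Å. For this carbon-nitrogen distance, the forecast of 2.30 Å for C5-N7 is 0.01 Å shorter than the calculated value and counts as a hit.

A distance says only so much about how much bonding remains, and a convention is needed here: bond orders are Wiberg bond orders in the IAO basis and charges are IAO charges, at B3LYP-D3(BJ)/def2-SVP. In these terms, the bond order of C5-N7 at the transition state, 0.19, is smaller than that of C1-C9, 0.54. The two bonds that stay in the fragments appear as C5-C1 with a bond order of 1.14 at the transition state and C9-N7 with a bond order of 1.33. Counted as progress, C1-C9 stands at 45% of its change in bond order, and C5-N7 stands at 81% of its change in bond order. On average the two breaking bonds stand at 63% of their change in bond order. The calculation also returns a synchronicity of 0.72 at the transition state, and along the path the bonds change in one stage. On where the saddle point lies: the blind forecast that the transition state would be central does not hold: the saddle point is late.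

The charges can be followed from the ring to the saddle point. N7 carries -0.44 e on N7 at the reactant end of the path and -0.72 e on N7 at the transition state. C5 has 0.11 e on C5 at the reactant end of the path and 0.19 e on C5 at the transition state.

What is left is the cost of the step. As a convention, unless something else is named, an energy here is an electronic energy at ωB97M-V/def2-TZVP on geometries from B3LYP-D3(BJ)/def2-SVP in the gas phase, and a barrier is counted from the minimum at the reactant end of the path. The products come out with an 11.3 kcal/mol reaction energy in electronic energy between the minima at the two ends of the path at ωB97M-V/def2-TZVP//B3LYP-D3(BJ)/def2-SVP in the gas phase. Two other methods on the same geometries give a barrier in electronic energy above the minimum at the reactant end of the path at B3LYP-D3(BJ)/def2-SVP in the gas phase that comes to 63.3 kcal/mol and a barrier in electronic energy above the minimum at the reactant end of the path at M06-2X/def2-TZVP//B3LYP-D3(BJ)/def2-SVP in the gas phase that comes to 65.1 kcal/mol. The reference method yields a barrier in electronic energy above the minimum at the reactant end of the path at ωB97M-V/def2-TZVP//B3LYP-D3(BJ)/def2-SVP in the gas phase that comes to 65.4 kcal/mol. As to that height, the blind forecast of 41.0 kcal/mol for the barrier in electronic energy above the minimum at the reactant end of the path at ωB97M-V/def2-TZVP//B3LYP-D3(BJ)/def2-SVP in the gas phase lies 24.4 kcal/mol under the calculated value.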